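The question is what has to change, bond by bond, in the reaction `O=[C:3]1[NH:5][CH2:7][C@@H:9]1O>>O=[C:3]=[NH:5].O[CH:9]=[CH2:7]`. Two bonds have to break, C9-C3 and C7-N5, and two others, N5-C3 and C9-C7, each have to rise to a double bond. Steps of two public data sets, computed anew, with the same pattern of forming, breaking and order-changing bonds between the same elements make up its class.

The reactant `O=[C:3]1[NH:5][CH2:7][C@@H:9]1O` is a lactam, a ring of four atoms as drawn, running from C3 to N5, on to C7, on to C9 and back to C3. C3 is the carbonyl carbon of the amide group, with its oxygen doubly bonded outside the ring and single bonds to N5 and C9. N5 bears one hydrogen. C7 is a methylene carbon between N5 and C9. C9 bears one hydrogen and a hydroxyl group, and it is the one stereocentre of the molecule as drawn. The two bonds that break are opposite edges of this ring, and the two bonds that rise to double bonds are the other opposite pair. All four bonds that change are ring bonds. At the saddle point the reacting atoms C3, N5, C7 and C9 form a ring of four atoms.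

Cutting the ring along those two opposite edges turns one molecule into two. The first product is isocyanic acid, `[NH:5]=[C:3]=O`, in which C3 now carries two double bonds, one to its oxygen and one to N5. The second is vinyl alcohol, `[CH2:7]=[CH:9]O`, with a new double bond between C9 and C7 and the hydroxyl group on C9, which has ceased to be a stereocentre.

The geometries come from B3LYP-D3(BJ)/def2-SVP; the barriers, electronic energies in the gas phase, count from the minimum at the reactant end of the path. -0.5 kcal/mol: by so much this step's barrier moves from B3LYP/def2-SVP, 50.6 kcal/mol, to B3LYP-D3(BJ)/def2-SVP, 50.1 kcal/mol. Eight of ten of the 85 steps of its class computed alike show a move between -0.8 kcal/mol and +0.1 kcal/mol, with a median of -0.5 kcal/mol: this step lies inside that span. The class's median move, -0.5 kcal/mol, is small: what counts on a next step of this class computed alike is the allowance: the barrier at B3LYP/def2-SVP with the median added came within 0.6 kcal/mol of the barrier at B3LYP-D3(BJ)/def2-SVP in eight of ten or more of these steps. On this step itself 50.6 kcal/mol with the median added gives 50.1 kcal/mol, 0.0 kcal/mol from the 50.1 kcal/mol at B3LYP-D3(BJ)/def2-SVP: within that allowance; with nothing added the two barriers lie 0.5 kcal/mol apart; this step is one of the 85 steps counted.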